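A: The problem as set: `C[C:4](O)([NH2:6])[NH:5][NH2:7]>>[H]/[N:7]=[NH+:5]\[C-:4](C)O.[NH3:6]` What is the barrier, and what are the lengths of N6-H7, C4-N6 and N7-H7 at the transition state? The RGD1 data set gives the saddle point and the energies: electronic energies at B3LYP-D3/TZVP in the gas phase, each side as the set optimised it, each molecule on its own. Ours, on the set's geometries, are the bond orders (Wiberg, IAO basis) and the IAO charges, at B3LYP-D3(BJ)/def2-SVP. The set assigned the saddle point to this reaction with a trained classifier, and it reports no path followed from it at a DFT level.

B: Read the structures for me.

A: In the reactant C4 carries a methyl group, a hydroxyl group, the amino nitrogen N6 and N5. N5 is bonded to N7, and N7 bears H7. In the products N6 holds the former H7 as ammonia. C4-N6 breaks, N7-H7 breaks and N6-H7 forms. The reacting atoms C4, N5, N7, H7 and N6 make a ring of five atoms at the transition state.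

B: What would one expect from the structures alone?

A: The forecaster reasoned that the amino group is a poor leaving group and that the hydrogen comes from the remote nitrogen, so the barrier should be high. It thought that the dipolar product is high in energy, which should also push the barrier up. The forecaster expected some relief from the lone pair on N5 and from the hydroxyl group. For the geometry it expected C4-N6 to be stretched but within bonding distance. The proton was expected to sit about equally between N7 and N6.

B: How high is the climb?

A: The calculation gives a barrier of 49.5 kcal/mol above the reactant. On that height: the blind forecast of 34.0 kcal/mol for the barrier was 15.5 kcal/mol too low.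

B: And the two sides?

A: The step comes with a 31.0 kcal/mol reaction energy. The way back has a reverse barrier above the separate products that comes to 18.5 kcal/mol.

B: Now the ring itself.

A: The optimised saddle point shows N6-H7 at 1.12 Å and C4-N6 at 1.97 Å and N7-H7 at 1.56 Å at the transition state. For the bond to the leaving nitrogen, the forecast of 2.05 Å for C4-N6 was 0.08 Å too long, which counts as a hit. The forecast of 1.30 Å for N7-H7 was 0.26 Å too short.

B: How far have the bonds changed there?

A: In bond order, on average the three forming and breaking bonds stand at 65% of their change in bond order, and the transition state is late.

In short: a barrier of 49.5 kcal/mol above the reactant at B3LYP-D3/TZVP; N6-H7 at 1.12 Å and C4-N6 at 1.97 Å and N7-H7 at 1.56 Å at the transition state.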